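Look at the groups on the ring in `C[C:4]1=[CH:6][C:2](=O)[C@H:8]1c1cccnc1`: a methyl group sits on C4, and a pyridine ring sits on C8, attached through a carbon that is separated from the ring nitrogen by one ring carbon. C8 also carries one hydrogen and is drawn as a stereocentre. C6 carries one hydrogen and is bonded to its two ring neighbours, C2 and C4. C2 carries the carbonyl oxygen and no hydrogen. The four ring carbons run C2, C6, C4, C8 and back to C2, and the drawn carbon-carbon double bond of this ring joins C4 and C6. The carbon bearing the pyridine ring therefore stands directly next to the carbonyl carbon on one side and next to the methyl-bearing carbon on the other. The product is `C/[C:4]([CH:6]=[C:2]=O)=[CH:8]\c1cccnc1`, an open chain of the same four carbons with the same atoms overall, so the two structures are isomers.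

The step drawn here, read from left to right, is an electrocyclic ring opening of a cyclobutenone to a vinylketene.

Now go through the bonds one at a time. C2-C8 breaks: this is the ring bond between the carbonyl carbon and the carbon that bears the pyridine ring. No bond forms between atoms that were unbonded in the reactant. C2-C6 rises to a double bond, and the carbon-oxygen bond stays drawn as a double bond, so C2 ends up bonded to two atoms, C6 and the oxygen. C6-C4 drops to a single bond. C4-C8 rises to a double bond. The substituents stay where they were: the methyl group remains on C4, and the pyridine ring remains on C8, which keeps its one hydrogen. Each end of the new alkene C4-C8 therefore carries one of the two groups, and C8 is no stereocentre in the product. C6 keeps its hydrogen and now links the alkene to the ketene carbon C2. The pyridine ring is drawn the same on both sides.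

Counted from the minimum at the reactant end of the path, the energies are electronic, at B3LYP-D3(BJ)/def2-SVP in the gas phase; how far a bond has come is measured by the share made of its change in Wiberg bond order from end to end of the path. 20.6 kcal/mol is the barrier, -1.8 kcal/mol the reaction energy. The saddle point has C2-C8 at 2.11 Å (bond order 0.40). The breaking bond has come 57% of its way at the saddle point; the 632 steps of its class computed alike show a median of 59%, eight of ten between 56% and 63%: this step lies at the lower edge of that span, within a point of its end. These steps split at their median reaction energy, -1.5 kcal/mol: the half with the lower reaction energies has its saddle points at a median of 58%, the other half at 60%: in this class the bonds have come less far at the saddle points of the steps with the lower reaction energies; this step is of the half with the lower reaction energies. Its class beside two others computed alike, in the order of their median reaction energies; each gives that median and the median of how far the bonds have come at the saddle points: a Diels-Alder reaction with an alkyne as the dienophile, 78 steps: -54.9 kcal/mol, 29%; a hetero-Diels-Alder reaction of a diene with a heterodienophile, 614 steps: -15.4 kcal/mol, 43%; this step's class, 632 steps: -1.5 kcal/mol, 59%. On a next step of this step's class allow for 4 points to either side of the class's median: eight of ten or more of its steps lie within that; less far the lower that next step's reaction energy.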